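The forecaster could see the two structures and the bonds that change, and it could see no number from the calculation. No energy, no length and no charge lay in front of it.

The reaction as drawn is `CO[c:5]1[cH:3][cH:2]o[cH:4]1.C/[N:1]=[CH:9]/c1ccoc1>>CO[C:5]1=[CH:3][C@@H:2]2O[C@H:4]1[N:1](C)[C@H:9]2c1ccoc1`.

The step drawn here, read from left to right, is a hetero-Diels-Alder reaction of a diene with a heterodienophile.

Partner A is `CO[c:5]1[cH:3][cH:2]o[cH:4]1`, which bears C2, C3, C4 and C5, and partner B is `C/[N:1]=[CH:9]/c1ccoc1`, which bears N1 and C9.

In partner A the ring oxygen joins C2 and C4, C3 lies between C2 and C5, and the methoxy group stands on C5. In partner B, N1 carries a methyl group and C9 carries a second furan ring. Two bonds form, C2-C9 and C4-N1, and the ring oxygen ends up as a bridge between C2 and C4. In the product C3-C5 rises to a double bond, and C2-C3, C5-C4 and C9-N1 drop to single bonds. The path taken here is the exo one, and its reacting atoms form a ring of six atoms.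

What should the two new bonds look like at the saddle point? The forecaster reasoned that the methoxy group would push electron density into the furan ring. The forecaster judged C9 to be the electrophilic end of the imine and N1 to be the end with the lone pair. From this it expected a markedly asynchronous saddle point, with C2-C9 well advanced and C4-N1 trailing. N1 should close its bond only once charge had built up at C4.

How high should the barrier be? The forecaster reasoned that breaking up the aromatic furan ring would cost energy even with the methoxy group in place. The imine was expected to be a weak partner in the absence of acid. The forecaster also thought that bringing two molecules together would add an entropic penalty.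

Where should the transition state stand between the two ends? The forecaster concluded that it would be central, on account of the lost aromatic character and the partial bond orders.

Now the calculation. The optimised saddle point has a single imaginary frequency of 555i cm-1, and the path has a single stage.

The optimised structure shows C2-C9 measuring 2.12 Å at the transition state, against C2-C9 measuring 1.58 Å at the product end of the path. The blind forecast of 2.20 Å for C2-C9 at the transition state is 0.08 Å longer than the calculated value and counts as a hit.

The other new bond passes through C4-N1 measuring 1.94 Å, against C4-N1 measuring 1.48 Å at the product end of the path. The blind forecast of 2.52 Å for C4-N1 at the transition state is 0.58 Å longer than the calculated value.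

The next question concerns the bonds themselves, and the charges are IAO charges and the bond orders are of Wiberg's kind, in the IAO basis, at B3LYP-D3(BJ)/def2-SVP. For the two new bonds, the bond order of C2-C9 at the transition state, 0.44, and that of C4-N1, 0.49, are about the same. Within partner A the computed values are a bond order of 1.48 for C3-C5 at the transition state, a bond order of 1.27 for C2-C3 and a bond order of 1.17 for C5-C4. On partner B the old link between N1 and C9 has a bond order of 1.37 for C9-N1. C2-C9 has made 47% of its change in bond order, and C4-N1 has made 51% of its change in bond order. On average the two forming bonds stand at 49% of their change in bond order, with a synchronicity of 0.96 at the transition state. The forecast that C4-N1 would trail C2-C9 does not hold, and the saddle point is more synchronous than expected. The blind forecast that the transition state would be central holds: the transition state is central.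

What passes between the two molecules? Energies are given in free energy (low modes after Grimme, 1 M) at B3LYP-D3(BJ)/def2-TZVP//B3LYP-D3(BJ)/def2-SVP in the gas phase and a barrier is counted from the separated molecules, unless something else is named. For the frontier orbitals, the gap from the HOMO of partner A to the LUMO of partner B at B3LYP-D3(BJ)/def2-SVP, 4.8 eV, is smaller than the gap from the HOMO of partner B to the LUMO of partner A at B3LYP-D3(BJ)/def2-SVP, 6.6 eV. At the saddle point itself, partner A has given up 0.16 e of charge at the transition state, and partner B has taken up 0.16 e of charge at the transition state.

How much does the step cost? The two sides of the drawn reaction stand apart by a 19.5 kcal/mol reaction energy between the separate, relaxed molecules of the two sides, in free energy (low modes after Grimme, 1 M) at B3LYP-D3(BJ)/def2-TZVP//B3LYP-D3(BJ)/def2-SVP in the gas phase. The climb to the saddle point comes out as a 42.7 kcal/mol barrier above the separated molecules, in free energy (low modes after Grimme, 1 M) at B3LYP-D3(BJ)/def2-TZVP//B3LYP-D3(BJ)/def2-SVP in the gas phase. The blind forecast of 30.0 kcal/mol for the barrier in free energy (low modes after Grimme, 1 M) above the separated molecules at B3LYP-D3(BJ)/def2-TZVP//B3LYP-D3(BJ)/def2-SVP in the gas phase lies 12.7 kcal/mol under the calculated value. For steps of this kind the more reliable ωB97M-V/def2-TZVP puts the reaction energy about 8 kcal/mol lower than B3LYP-D3(BJ)/def2-TZVP does, which would make it about +12 kcal/mol in free energy for this step.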